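Student: How far can someone get with this step from the structures alone, with no computer at hand?

Tutor: Let us begin with what the forecaster could see and what it could not. It had the structures, the bonds that change, the level and the medium, and it had no number of the calculation. Here is the step as drawn: `C=C[C:9]#[N+:2][O-:7].CC(C)(C)[C:1]#[CH:5]>>C=C[c:9]1[n:2][o:7][c:1](C(C)(C)C)[cH:5]1`.

The step drawn here, read from left to right, is a 1,3-dipolar cycloaddition of a nitrile oxide to an alkyne. Partner A is `C=C[C:9]#[N+:2][O-:7]`, which bears N2, O7 and C9, and partner B is `[CH:5]#[C:1]C(C)(C)C`, which bears C1 and C5.

Read the labels with care. In partner A, C9 carries the vinyl group and is triple-bonded to N2, and N2 in turn carries O7. N2 bears the positive formal charge and O7 the negative one. In partner B, C1 carries the tertiary butyl group and is triple-bonded to C5, the terminal carbon with its hydrogen. Two bonds form, C9-C5 and O7-C1, and a ring of five atoms closes through C9, N2, O7, C1 and C5.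

Now the forecaster's reasoning. The forecaster reasoned that C9-C5 should be the more advanced of the two forming bonds because the terminal carbon C5 would be open to attack. It expected O7-C1 to trail because bonding at the oxygen end should develop later and the tertiary butyl group on C1 would stand in the way. It therefore expected a longer forming bond at O7-C1 than at C9-C5. The forecaster expected the transition state to lie early because the forming bonds should still be long and the dipole and the triple bond should be little distorted. For the height of the climb, the forecaster reasoned that the alkyl group would offer the alkyne no electronic activation. It also reasoned that the association energy of the complex would have to be overcome. From these two thoughts it guessed a figure for the barrier.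

Now to the calculation. It locates a saddle point with a single imaginary frequency of 423i cm-1, and the path runs in one stage. Take the carbon-carbon contact first: the optimised structure has a C9-C5 distance of 2.20 Å at the transition state. The forecast of 2.20 Å for C9-C5 was exactly right, which counts as a hit. For the carbon-oxygen contact the same structure has an O7-C1 distance of 2.50 Å. The forecast of 2.50 Å for O7-C1 was exactly right, which counts as a hit. To see where those distances are heading, go to the finished ring, which has a C9-C5 distance of 1.43 Å at the product end of the path and an O7-C1 distance of 1.35 Å.

Distances are one measure of how far the step has come, and bond orders are another. The bond orders are of Wiberg's kind, in the IAO basis and the charges are IAO charges, at B3LYP-D3(BJ)/def2-SVP. The saddle point shows C9-C5 with a bond order of 0.27 at the transition state and O7-C1 with a bond order of 0.16. Among the bonds inherited from the partners stand N2-O7 with a bond order of 1.42, C9-N2 with a bond order of 2.06 and C5-C1 with a bond order of 2.62. C9-C5 has covered 22% of the way to its product bond order; O7-C1 has covered 14% of the way to its product bond order. The two forming bonds have made 18% of their change in bond order on average. Now the look of the saddle point: the blind forecast that the transition state would be early holds: the transition state is early.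

How much charge has moved between the partners by then? Partner A has taken up 0.03 e of charge at the transition state, and partner B has given up 0.03 e of charge at the transition state. And how do the frontier orbitals of the two partners pair up? The gap from the HOMO of partner A to the LUMO of partner B at B3LYP-D3(BJ)/def2-SVP, 8.1 eV, is larger than the gap from the HOMO of partner B to the LUMO of partner A at B3LYP-D3(BJ)/def2-SVP, 5.7 eV.

What remains is the energy. What follows is electronic energy at ωB97M-V/def2-TZVP on geometries from B3LYP-D3(BJ)/def2-SVP in the gas phase, with each barrier counted from the complex of the two partners, wherever nothing else is named. Over the whole step the calculation arrives at a reaction energy of -82.0 kcal/mol at ωB97M-V/def2-TZVP//B3LYP-D3(BJ)/def2-SVP in the gas phase, in electronic energy, between the minima at the two ends of the path. Now the barrier itself. The barrier in electronic energy above the complex of the two partners in the gas phase, always with the saddle point and the minima on both sides as optimised at B3LYP-D3(BJ)/def2-SVP, comes to 15.3 kcal/mol at B3LYP-D3(BJ)/def2-SVP, 15.2 kcal/mol at B3LYP/6-31G(d), 13.8 kcal/mol at B3LYP-D3(BJ)/6-31G(d), 15.3 kcal/mol at PBE0-D3(BJ)/def2-SVP and 18.5 kcal/mol at ωB97M-V/def2-TZVP. The blind forecast of 13.0 kcal/mol for the barrier in electronic energy above the complex of the two partners at ωB97M-V/def2-TZVP//B3LYP-D3(BJ)/def2-SVP in the gas phase was 5.5 kcal/mol too low.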